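Start with what sits on the reacting atoms in the drawing: `[CH2:1]=[N+:4]=[N-:3].C/[CH:5]=[N:8]/c1ccc([N+](=O)[O-])cc1>>C[C@H:5]1[CH2:1][N:4]=[N:3][N:8]1c1ccc([N+](=O)[O-])cc1`. As drawn, from left to right, this step is a 1,3-dipolar cycloaddition of a diazo compound to an imine.

The diazo compound on the left is a chain of three atoms. C1 is a methylene end with two hydrogens and no other group. It is double-bonded to N4, which carries the positive formal charge, and N4 is double-bonded to N3, the end nitrogen, which carries the negative formal charge and no substituent. The imine on the right has a carbon-nitrogen double bond, C5-N8. C5 bears a methyl group and one hydrogen. N8 bears a benzene ring, and that ring carries a nitro group para to N8. As drawn, the methyl group on C5 and the ring on N8 lie trans across the double bond. The methyl group and the nitro group are drawn the same on both sides of the arrow.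

Five atoms react: C1, N4 and N3 from the diazo compound, C5 and N8 from the imine. The two ends of the diazo chain meet the two ends of the imine double bond. C1-C5 forms, joining the methylene carbon to the imine carbon. N3-N8 forms, joining the end nitrogen to the imine nitrogen. C1-N4 drops to a single bond, and C5-N8 drops to a single bond. N4-N3 is drawn as a double bond on both sides of the arrow. No atom leaves either molecule.

What is new in the product is a five-membered ring of C5, C1, N4, N3 and N8, with no formal charge on N4 or N3. C1 is a ring methylene between C5 and N4. C5 is a stereocentre, drawn with one configuration, and N8 has three single bonds: to C5, to N3 and to its benzene ring.

In this class two molecules meet at the saddle point; level, geometries and harmonic frequencies: B3LYP-D3(BJ)/def2-SVP; ideal gases, 298.15 K, 1 atm each; barriers count from the separated molecules. Added here are the changes in zero-point energy and thermal enthalpy and the entropy term, which is minus the temperature times the change in entropy. 12.2 kcal/mol in electronic energy, 25.9 kcal/mol in free energy: a correction of +13.7 kcal/mol. Two molecules become one unit at the saddle point, so free motion turns into vibration: the entropy term alone comes to +12.5 kcal/mol. 54 reactions of the class are counted: their median correction is +14.7 kcal/mol, and four of five run from +13.8 kcal/mol to +15.8 kcal/mol; here it lies under that range. A margin of 1.1 kcal/mol around the electronic barrier plus 14.7 kcal/mol took in at least four in five of these reactions: keep it for a further reaction. Here: 12.2 kcal/mol plus 14.7 kcal/mol makes 26.9 kcal/mol, against 25.9 kcal/mol computed: 1.0 kcal/mol apart, inside the margin; the margin is the longer of that range's two sides from the median, so a reaction beyond the end nearer the median can still lie inside it.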